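`[H]/N=[CH:2]/[CH:4](C)[CH:8]=[O:9].C[OH:6]`

On seeing the two structures the forecaster reasoned that this was a carbon shift tied to the addition of an alcohol. It reasoned that C2 would leave C4 for C8, that O6 would take the vacated place on C4 and that H6 would cross to O9. Partner A is `[H]/N=[CH:2]/[CH:4](C)[CH:8]=[O:9]`, which bears C2, C4, C8 and O9, and partner B is `C[OH:6]`, which bears H6 and O6. C2 carries the imine, C4 carries a methyl group and C8 is the aldehyde carbon. As drawn, C8-C2, C4-O6 and O9-H6 form, C4-C2 and O6-H6 break, and C8-O9 drops to a single bond.

For the geometry the forecaster expected C4-C2 to be clearly stretched and still in contact, since C2 would have to stay bridged between C4 and C8. The forecaster assumed that the proton would trail the heavy atoms slightly, so O9-H6 should still be long. With the heavy-atom bonds partly made and partly broken and the proton in mid-flight, the transition state should sit centrally between complex and product. The forecaster judged that a neutral and uncatalysed reorganisation of this many bonds could not be cheap. It expected a carbon-carbon single bond to break with no polarity to push it, and it expected a barrier in the range of thermal rearrangements that need acid or base to help.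

In the calculation, the path runs in one stage. The bond that must go is the place to begin. The path opens with C4-C2 measuring 1.51 Å at the reactant end of the path and reaches C4-C2 measuring 2.12 Å at the transition state. The forecast of 2.00 Å for C4-C2 is 0.12 Å shorter than the calculated value and counts as a hit. The proton's new bond is next: the path closes with O9-H6 measuring 0.97 Å at the product end of the path, and the optimised transition state has O9-H6 measuring 1.54 Å at the transition state. The forecast of 1.25 Å for O9-H6 is 0.29 Å shorter than the calculated value. The bond the proton leaves has O6-H6 measuring 0.97 Å at the reactant end of the path and then O6-H6 measuring 1.04 Å at the transition state. On the heavy atoms, the saddle point has C8-C2 measuring 1.69 Å and C4-O6 measuring 2.21 Å.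

A second ruler helps here: the bond orders are of Wiberg's kind, in the IAO basis and the charges are IAO charges, at B3LYP-D3(BJ)/def2-SVP. For the carbon skeleton the transition state has a bond order of 0.65 for C8-C2 at the transition state and a bond order of 0.25 for C4-C2. C8-C2 has covered 66% of the way to its product bond order, and C4-C2 has covered 75% of the way to its product bond order. The oxygen end of the ring of atoms has a bond order of 0.23 for C4-O6, a bond order of 0.21 for O9-H6 and a bond order of 0.66 for O6-H6. On the carbon that takes the methoxy oxygen, C4-O6 has covered 25% of the way to its product bond order. For the proton, O9-H6 has covered 18% of the way to its product bond order, and O6-H6 has covered 19% of the way to its product bond order. Along the path O9-H6 and O6-H6 change together. The several forming and breaking bonds have made 40% of their change in bond order on average at the transition state. The blind forecast that the transition state would be central holds: the transition state is central.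

C4 is the atom where the oxygen arrives, and it carries -0.16 e on C4 at the reactant end of the path and then 0.07 e on C4 at the transition state. O9 takes the proton and carries -0.36 e on O9 at the reactant end of the path and then -0.60 e on O9 at the transition state.

Now the energy bill. Unless something else is named, an energy here is an electronic energy at ωB97M-V/def2-TZVP on geometries from B3LYP-D3(BJ)/def2-SVP in the gas phase, and a barrier is counted from the complex of the two partners. Looking at the frontier orbitals, the gap from the HOMO of partner A to the LUMO of partner B at B3LYP-D3(BJ)/def2-SVP, 8.5 eV, is larger than the gap from the HOMO of partner B to the LUMO of partner A at B3LYP-D3(BJ)/def2-SVP, 6.0 eV. Split into its parts, the 83.0 kcal/mol of electronic energy to distort partner A, the 2.8 kcal/mol of electronic energy to distort partner B and the electronic interaction energy of -26.6 kcal/mol between them add up to the barrier of 59.2 kcal/mol in electronic energy above the separated molecules at B3LYP-D3(BJ)/def2-SVP in the gas phase. The step as a whole carries a reaction energy in electronic energy between the minima at the two ends of the path at ωB97M-V/def2-TZVP//B3LYP-D3(BJ)/def2-SVP in the gas phase that comes to -5.1 kcal/mol. The climb itself comes out as a 70.1 kcal/mol barrier in electronic energy above the complex of the two partners at ωB97M-V/def2-TZVP//B3LYP-D3(BJ)/def2-SVP in the gas phase. The blind forecast of 58.0 kcal/mol for the barrier in electronic energy above the complex of the two partners at ωB97M-V/def2-TZVP//B3LYP-D3(BJ)/def2-SVP in the gas phase lies 12.1 kcal/mol under the calculated value.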